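`C[n:4]1[n:7][c:6](-c2c(F)c(F)c(F)c(F)c2F)[o:5][c:9]1=O`

The bonds to look for are C6-O5 and N4-C9, in the step as drawn: `C[n:4]1[n:7][c:6](-c2c(F)c(F)c(F)c(F)c2F)[o:5][c:9]1=O>>C[N-:4][N+:7]#[C:6]c1c(F)c(F)c(F)c(F)c1F.O=[C:9]=[O:5]`. As drawn, from left to right, this step is a loss of carbon dioxide from a 1,3,4-oxadiazol-2(3H)-one to a nitrile imine. Both of those bonds break, and the product side holds no new connection between labelled atoms. The starting molecule is a single five-membered ring of two nitrogens, two carbons and one oxygen, with a pentafluorophenyl group and a methyl group as its substituents and a carbonyl oxygen outside the ring. The pentafluorophenyl group stands on C6, which is bonded to O5 in the ring. The methyl group stands on N4, the ring nitrogen bonded to C9. C9 is the carbonyl carbon, and O5 is the ring oxygen. The product side has two molecules. One is carbon dioxide, built from C9, O5 and the carbonyl oxygen, and in it C9-O5 rises to a double bond. The other is the nitrile imine, an open chain with N4, N7 and C6 in a row. C6-N7, a double bond in the ring, rises to a triple bond. As drawn, this chain carries a formal negative charge on N4 and a formal positive charge on N7, and the ring carries no formal charge. Each reaction energy is the difference between the separate, relaxed molecules of the two sides: what the product side has, less what the reactant side has; the class is one in which one molecule becomes two; the geometries, the harmonic frequencies and the energies all come from one level, B3LYP-D3(BJ)/def2-SVP in the gas phase; each species counts as an ideal gas at 1 atm, 298.15 K. For this step the calculation gives a reaction energy of 43.7 kcal/mol in electronic energy and of 27.9 kcal/mol in free energy: its correction is -15.8 kcal/mol. One molecule ends as two, so vibration has turned into free motion: the entropy term alone comes to -13.3 kcal/mol; zero-point energy and thermal enthalpy make up the other -2.5 kcal/mol of the correction. Over 8,144 computed steps of every class in which one molecule becomes two (up to 24 non-hydrogen atoms), the median of the corrections is -15.1 kcal/mol and four in five fall between -17.1 kcal/mol and -13.3 kcal/mol; a step of an unknown class can go by this: take 15.1 kcal/mol off its electronic reaction energy, give or take 2.0 kcal/mol. That margin comes from the steps counted, most of which lose a small molecule, and does not hold for every class: many steps that split a molecule take off about 18 kcal/mol. For the 111 steps counted in this class alone the correction has a median of -16.4 kcal/mol and spans -16.9 kcal/mol to -15.7 kcal/mol in four cases of five; the step told here stands inside that range. The class's rule gives a further step's reaction energy in free energy as its electronic reaction energy less 16.4 kcal/mol, give or take 0.7 kcal/mol, as far as that range reaches from the median; the margins told here describe the correction's spread, not the reaction energy's accuracy. For this step the coarser estimate is 28.6 kcal/mol, the computed value 27.9 kcal/mol: 0.7 kcal/mol away, inside the coarser rule's margin of 2.0 kcal/mol. By the class's median, 43.7 kcal/mol less 16.4 kcal/mol, the estimate for this step is 27.3 kcal/mol: a gap of 0.6 kcal/mol to the computed 27.9 kcal/mol, inside the class's margin of 0.7 kcal/mol; here the class's rule comes nearer.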